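Start with what the forecaster could see: the structures, the bonds that change, the level, the medium and the question asked. Of the calculation it could see no number. You have the same drawing in front of you now: `CC(C)C[C@H:2]([CH:5]=[CH2:6])[S:1][C:9]#[N:3]>>CC(C)C/[CH:2]=[CH:5]/[CH2:6][N:3]=[C:9]=[S:1]`.

As drawn, from left to right, this step is a [3,3]-sigmatropic rearrangement of an allylic cyanate or thiocyanate to an isocyanate or isothiocyanate.

Read the left side with me. C2 carries the isobutyl group, the vinyl group made of C5 and C6, and the sulfur S1. S1 is joined to C9, and C9 is tied to N3 by a triple bond. On the right side N3 sits on C6, and C9 links N3 to S1 by two double bonds. What has to happen? The bond N3-C6 forms and S1-C2 breaks. C2-C5 rises to a double bond and C5-C6 drops to a single bond. C9-S1 rises to a double bond, while N3-C9 goes from triple to double. Now count round the atoms S1, C9, N3, C6, C5 and C2: the reacting atoms form a ring of six atoms at the transition state.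

What can you reason from this alone? The forecaster reasoned that the isobutyl group on C2 would loosen S1-C2. It thought that the group would also stabilize a partial positive charge on C2. The forecaster argued that sulfur would tolerate negative charge and that the nitrogen end would be a willing nucleophile. The forecaster inferred a value for the barrier from these points.

And the geometry? The forecaster reasoned that the step would release energy and that the breaking bond would be the weaker of the two. It expected S1-C2 to be stretched beyond a single bond at the transition state, and it expected N3-C6 to be still long. The forecaster pictured a transition state roughly midway, and it judged the position central.

Now the calculation. A word on the energies: here the level is ωB97M-V/def2-TZVP//B3LYP-D3(BJ)/def2-SVP in the gas phase, energies are told in electronic energy with zero-point energy and a barrier is measured from the reactant at its lowest located minimum, save where something else is named. How high is the climb? The calculation gives a barrier that comes to 25.1 kcal/mol in electronic energy with zero-point energy above the reactant at its lowest located minimum at ωB97M-V/def2-TZVP//B3LYP-D3(BJ)/def2-SVP in the gas phase. The blind forecast of 26.0 kcal/mol for the barrier in electronic energy with zero-point energy above the reactant at its lowest located minimum at ωB97M-V/def2-TZVP//B3LYP-D3(BJ)/def2-SVP in the gas phase was 0.9 kcal/mol too high, which counts as a hit. Where does the step leave you? With a reaction energy of -3.9 kcal/mol in electronic energy with zero-point energy between the reactant and the product, each at its lowest located minimum at ωB97M-V/def2-TZVP//B3LYP-D3(BJ)/def2-SVP in the gas phase.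

Turn now to the saddle point itself, and take the breaking bond. It goes from an S1-C2 distance of 1.90 Å at the reactant end of the path to an S1-C2 distance of 2.63 Å at the transition state. The forecast of 2.45 Å for S1-C2 was 0.18 Å too short. The forming bond is bound for an N3-C6 distance of 1.43 Å at the product end of the path and meanwhile shows an N3-C6 distance of 2.18 Å at the transition state. The forecast of 2.10 Å for N3-C6 was 0.08 Å too short, which counts as a hit.

Lengths are one measure, and bond orders are another. A word on those as well: by bond order is meant the Wiberg bond order in the IAO basis, by charge the IAO charge, at B3LYP-D3(BJ)/def2-SVP. The two bonds in play carry N3-C6 with a bond order of 0.28 at the transition state and S1-C2 with a bond order of 0.30. Look around the ring and you find C9-S1 with a bond order of 1.51, N3-C9 with a bond order of 2.42 and C2-C5 with a bond order of 1.48. Beside them stands C5-C6 with a bond order of 1.47.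

Where has the charge gone? Sulfur goes from a charge of 0.20 e on S1 at the reactant end of the path to a charge of -0.03 e on S1 at the transition state. Nitrogen goes from a charge of -0.23 e on N3 at the reactant end of the path to a charge of -0.30 e on N3 at the transition state. The carbon that sulfur is leaving goes from a charge of -0.13 e on C2 at the reactant end of the path to a charge of -0.04 e on C2 at the transition state. The carbon that nitrogen is reaching goes from a charge of -0.27 e on C6 at the reactant end of the path to a charge of -0.14 e on C6 at the transition state.

How far has each bond come? S1-C2 stands at 67% of its change in bond order, and N3-C6 stands at 28% of its change in bond order. At the transition state, S1-C2 is further along than N3-C6. The two forming and breaking bonds have made 47% of their change in bond order on average at the transition state. The optimised structure comes with a synchronicity of 0.59 at the transition state. Along the path the bonds change in one stage. And the position of the saddle point on the path? The blind forecast that the transition state would be central holds: the transition state is central.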